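`C[N-:3][N+:1]#[C:5]C(F)(F)F.Clc1cccc(C[C:2]#[CH:9])c1`

Five atoms make the ring where the bonds change, N3, N1, C5, C9 and C2, and this is the reaction to keep in front of me: `C[N-:3][N+:1]#[C:5]C(F)(F)F.Clc1cccc(C[C:2]#[CH:9])c1>>C[n:3]1[n:1][c:5](C(F)(F)F)[cH:9][c:2]1Cc1cccc(Cl)c1`. The left-hand molecule is neutral overall, with a chain of three atoms in a row: C5, N1, N3. N3 carries the formal negative charge and a methyl group. N1 carries the formal positive charge and no substituent. C5 is triple-bonded to N1 and carries the trifluoromethyl group. The partner is an alkyne: C9 is the terminal carbon with its one hydrogen, triple-bonded to C2. C2 carries a methylene group, and that methylene links to a benzene ring with a chlorine meta to it. Note to self on the pairing: at one end of the chain, C5 takes the terminal carbon C9, and C5-C9 forms. At the other end, N3 takes the substituted alkyne carbon C2, and N3-C2 forms. Nothing breaks as drawn. C5-N1 goes from triple to double, and C9-C2 goes from triple to double as well. The product is a pyrazole, a closed aromatic ring of five atoms, with methyl on N3, trifluoromethyl on C5 and the chlorophenylmethyl group on C2. The numbers of 31 reactions of our own computing, each, as drawn, a 1,3-dipolar cycloaddition of a nitrile imine to an alkyne, stand together on a card (a summary in numbers, counted over reactions of one class) of this reaction's class; without exception they pair a nitrile imine with a terminal alkyne; where a reaction has more than one path, the card counts the one that bonds the substituted carbon of the alkyne to the nitrogen end of the dipole; each holds 17 to 23 non-hydrogen atoms in all. The level is ωB97M-V/def2-TZVP//B3LYP-D3(BJ)/def2-SVP in the gas phase, the energies are electronic, and a barrier counts from the separated molecules. The card's median barrier is 3.2 kcal/mol, and eight of ten of its barriers lie between 1.7 kcal/mol and 7.0 kcal/mol. The card's test on itself: each member is left out in turn and given the median of the others; the mean absolute error is 2.1 kcal/mol, and 55% of the estimates lie within two kcal/mol. Made without this reaction, the estimate is 3.2 kcal/mol. The barrier that the calculation finds for this reaction is 5.5 kcal/mol. Among the card's barriers this one lies inside the span that holds eight of ten. At 2.3 kcal/mol too low, the estimate's miss is about as large as the card's mean error of 2.1 kcal/mol. At the saddle point, in eight of ten of the card's reactions C5-C9 measures between 2.26 Å and 2.34 Å; the card's estimate is 2.30 Å, the calculated length 2.22 Å; in eight of ten of the card's reactions N3-C2 measures between 2.55 Å and 2.81 Å; the card's estimate is 2.68 Å, the calculated length 2.64 Å.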